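`C[C:1](C)([CH:3]=O)[C:5](=O)[NH2:8]`

A: Three bonds carry the change. N8-C3 forms, C1-C3 breaks, C5-N8 breaks. The reactant is `C[C:1](C)([CH:3]=O)[C:5](=O)[NH2:8]`, and the whole reaction is `C[C:1](C)([CH:3]=O)[C:5](=O)[NH2:8]>>C[C:1](C)=[C:5]=O.O=[CH:3][NH2:8]`.

B: Let me read the skeleton. C1 is a quaternary carbon with two methyl groups, the aldehyde carbon C3 and the amide carbon C5. N8 is the amino nitrogen on C5.

A: Yes. The amino group passes from C5 to C3. C3 then belongs to the formamide `NC=O`. What remains of the skeleton is the ketene `C[C:1](C)=[C:5]=O`, in which C1-C5 rises to a double bond.

B: Which atoms close the ring of reacting atoms?

A: C1, C3, N8 and C5, a ring of four atoms at the transition state.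

B: Then my questions. How high is the climb through that ring? Where on the path does the transition state lie? Does the path have one stage or several? And where do the three bonds stand as we walk along?

A: Conventions come ahead of any number. For the energies, the level is B3LYP-D3(BJ)/def2-SVP in the gas phase and the energies are given in electronic energy, unless something else is named; a barrier is counted from the minimum at the reactant end of the path. For the bonds, the bond orders are of Wiberg's kind, in the IAO basis and the charges are IAO charges.

B: Begin near the reactant end. I want to see the gap between N8 and C3, and what the two old bonds are doing there.

A: In the calculation, at 26% of the stretch of the path in which the bonds change the electronic energy at B3LYP-D3(BJ)/def2-SVP in the gas phase is 43.5 kcal/mol above the minimum at the reactant end of the path, with N8-C3 at 1.99 Å (bond order 0.28), C1-C3 at 1.86 Å (0.70), C5-N8 at 1.44 Å (0.99).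

B: Next, the top. Where is it?

A: On the computed path, the transition state comes at 48% of the stretch of the path in which the bonds change. In terms of the bonds, judged by how far the bond changes have come, the transition state is central.

B: And the height there?

A: The calculation finds a 57.4 kcal/mol barrier in electronic energy above the minimum at the reactant end of the path at B3LYP-D3(BJ)/def2-SVP in the gas phase. On the same geometries, a second method yields a 60.2 kcal/mol barrier in electronic energy above the minimum at the reactant end of the path at ωB97M-V/def2-TZVP//B3LYP-D3(BJ)/def2-SVP in the gas phase.

B: Is there any resting place on the way, an intermediate with the amino group held between the two carbons?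

A: As for the profile, the path has a single stage.

B: Now each bond by itself. Where along the stretch does each one reach its midpoint of change?

A: For the new bond, N8-C3 is half changed at 44% of the stretch of the path in which the bonds change. For the carbon-carbon bond, C1-C3 is half changed at 40% of that stretch. For the amide bond, C5-N8 is half changed at 62% of that stretch.

B: Then go to the product end. I want to look at the two fragments: the distance from C1 to C3, the distance from C5 to N8, and the bond that now holds the amino group to the formyl carbon.

A: There, at 99% of the stretch of the path in which the bonds change the electronic energy at B3LYP-D3(BJ)/def2-SVP in the gas phase is 37.8 kcal/mol above the minimum at the reactant end of the path, with N8-C3 at 1.39 Å (bond order 1.15), C1-C3 at 2.81 Å (0.02), C5-N8 at 2.32 Å (0.09).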